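The step as drawn is `c1[n:2]c2c(ccn2C)cc1-c1oc2nc(F)ccc2n1.Fc1ccc(cc1)[CH2:9][Br:3]>>c1[n+:2]([CH2:9]c2ccc(F)cc2)c2c(cc1-c1oc3c(n1)ccc(n3)F)ccn2C.[Br-:3]`. The substrate holds a six-membered ring fused to a five-membered ring. N2 is a ring atom flanked by a carbon bearing hydrogen and by a fusion carbon, and that fusion carbon also carries the methylated nitrogen. The carbon bearing hydrogen is bonded to the ring carbon that holds the fluorinated fused substituent. In the fluorobenzyl bromide, C9 is a methylene carbon bonded to Br3 and to a fluorophenyl ring. In the product, N2-C9 is a new bond and N2 bears a formal positive charge. C9-Br3 breaks, and Br3 stands as bromide.

The drawing shows an SN2 attack on an alkyl halide by a pyridine-type nitrogen.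

How high is the barrier of this step, and does one number say it all? Which kind of energy is quoted, and from where is it counted?

As a convention, energies are gas-phase electronic energy, measured from the isolated molecules, save where noted. Both energies and geometries are those of the neural network potential OrbMol v2.

What does the bare electronic energy give? This step has a 26.7 kcal/mol barrier in electronic energy above the separate molecules. One starting conformer lies behind the barrier.

What happens to the number when the kind of energy changes? The treatment of low modes after Grimme gives each vibration an entropy between that of a harmonic oscillator and that of a free rotor, closer to the rotor the softer the vibration, and leaves zero-point energy and enthalpy harmonic. With that treatment the step has a 42.2 kcal/mol barrier in free energy (low modes after Grimme, 1 atm and 298 K) above the separated molecules. The barrier measured from the isolated molecules grows by 15.5 kcal/mol as free energy replaces electronic energy.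

Does the count change with its zero? Two reactants offer two places to count from. The calculation also yields a 33.5 kcal/mol barrier in electronic energy above the complex of the two partners. Counting from the complex of the two partners instead of the separate molecules puts 6.8 kcal/mol on the electronic barrier. For the free energy, the same saddle point carries a 35.4 kcal/mol barrier in free energy above the two partners' complex. The potential approximates ωB97M-V in def2-TZVPD.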